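On seeing `C[Si](C)(C)c1ccc[n:2]c1.[CH2:3]1[O:4][O:9]1>>C[Si](C)(C)c1ccc[n+:2]([O-:4])c1.[CH2:3]=[O:9]`, the forecaster pictured the ring nitrogen N2 attacking the oxygen O4 of the three-membered peroxide ring. The step drawn here, read from left to right, is an oxidation of a pyridine at nitrogen to its N-oxide by a dioxirane. Partner A is `C[Si](C)(C)c1ccc[n:2]c1`, which bears N2, and partner B is `[CH2:3]1[O:4][O:9]1`, which bears C3, O4 and O9.

Partner A has a six-membered ring that holds N2, with a trimethylsilyl group meta to N2. Partner B is a three-membered ring of C3, O4 and O9. On the right of the arrow, O4 sits on N2, and C3 and O9 leave as formaldehyde. So N2-O4 forms, O4-O9 breaks, O4-C3 breaks, and O9-C3 rises to a double bond.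

The forecaster pictured the nitrogen lone pair coming in along the axis of the weak O4-O9 bond. It reasoned that the electrons released from that bond would collapse onto O9-C3. The forecaster expected O4-O9 to be the coordinate that had moved most at the transition state, stretched but still present. It reasoned that O4-C3 would break only once the oxygen-oxygen cleavage had committed the system. That bond should stand at the transition state only slightly elongated from its ring length. The forecaster argued that the trimethylsilyl group would raise the nucleophilicity of N2 a little. It reasoned that a meta group could not conjugate directly with nitrogen and should have a small effect on the barrier. The forecaster judged that the weak peroxide bond would make the transfer strongly downhill. It concluded that a downhill step and a reasonable nucleophile should keep the barrier down. The forecaster expected an early transition state, with N2-O4 still long. The forecaster guessed a figure for the barrier and for each of the two breaking bonds.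

Now for the calculation. What follows is electronic energy at ωB97M-V/def2-TZVP on geometries from B3LYP-D3(BJ)/def2-SVP in the gas phase, with each barrier counted from the separated molecules, wherever nothing else is named. The overall step comes out with a reaction energy of -28.3 kcal/mol at ωB97M-V/def2-TZVP//B3LYP-D3(BJ)/def2-SVP in the gas phase, in electronic energy, between the separate, relaxed molecules of the two sides. For the climb to the transition state, level after level on the same structures (the saddle point and the minima on both sides, from B3LYP-D3(BJ)/def2-SVP), the barrier in electronic energy above the separated molecules in the gas phase reads 8.6 kcal/mol at B3LYP-D3(BJ)/def2-SVP, 11.9 kcal/mol at B3LYP/6-31G(d), 22.9 kcal/mol at M06-2X/6-31G(d), 17.4 kcal/mol at ωB97X-D/def2-SVP and 19.3 kcal/mol at ωB97M-V/def2-TZVP. The blind forecast of 13.0 kcal/mol for the barrier in electronic energy above the separated molecules at ωB97M-V/def2-TZVP//B3LYP-D3(BJ)/def2-SVP in the gas phase proved 6.3 kcal/mol too low.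

What does it cost to bend the two partners into the shape they have at the transition state? The electronic distortion energy of partner A at B3LYP-D3(BJ)/def2-SVP in the gas phase, 1.7 kcal/mol, is smaller than that of partner B, 32.3 kcal/mol. Against that cost stands an electronic interaction energy of -25.5 kcal/mol between the two distorted partners at the transition state at B3LYP-D3(BJ)/def2-SVP in the gas phase. The orbitals of the separate molecules come next. The gap from the HOMO of partner A to the LUMO of partner B at B3LYP-D3(BJ)/def2-SVP, 6.0 eV, is smaller than the gap from the HOMO of partner B to the LUMO of partner A at B3LYP-D3(BJ)/def2-SVP, 6.7 eV.

A word on the conventions for the electrons comes here. The charges are IAO charges and the bond orders are of Wiberg's kind, in the IAO basis, at B3LYP-D3(BJ)/def2-SVP. Partner A has given up 0.48 e of charge at the transition state, and partner B has taken up 0.48 e of charge at the transition state. The path runs in one stage, with a synchronicity of 0.68 at the transition state.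

Now the geometry, bond by bond. For the new bond to nitrogen, the optimised structures have N2-O4 measuring 1.78 Å at the transition state, then N2-O4 measuring 1.28 Å at the product end of the path. For the peroxide bond the calculation has O4-O9 measuring 1.49 Å at the reactant end of the path, then O4-O9 measuring 1.94 Å at the transition state. The forecast of 1.95 Å for O4-O9 proved 0.01 Å too long, which counts as a hit. The remaining ring bond to O4 comes with O4-C3 measuring 1.38 Å at the reactant end of the path, then O4-C3 measuring 1.45 Å at the transition state. The forecast of 1.47 Å for O4-C3 proved 0.02 Å too long, which counts as a hit.

How far has each bond come? The electrons at the transition state give an N2-O4 bond order of 0.50, an O4-O9 bond order of 0.45 and an O4-C3 bond order of 0.84. Across the ring, the calculation has an O9-C3 bond order of 1.18. O4-O9 has made 56% of its change in bond order, and O4-C3 has made 13% of its change in bond order. N2-O4 has made 40% of its change in bond order, and on average the three forming and breaking bonds stand at 36% of their change in bond order. The blind forecast that the transition state would be early holds: the transition state is early.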